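The forecaster thought first of what the starting ring gives away. The starting material is `C[c:2]1c([NH2:7])[cH:9][cH:4][o:6]1`, a five-membered ring holding O6, with a methyl group on C2 and the amino nitrogen N7 on the ring carbon next to C2. The product is `C[C:2]1=C([CH:9]=[CH:4][O-:6])[NH2+:7]1`. As drawn, C2-N7 forms and closes a three-membered ring, while C2-O6 breaks and opens the old ring. O6 ends up with a formal negative charge at the end of a two-carbon chain, C9 and C4, and N7 keeps both hydrogens and carries a formal positive charge.

The forecaster reasoned that the stabilised ring of the starting material would have to be given up with no push from the starting side. It reasoned that a small ring and two separated charges would have to be paid for with no surrounding medium to help. The methyl group on C2 was expected to help somewhat but not to make up for these costs. On that reasoning the forecaster expected a very high barrier. The forecaster argued that a neutral amine would find C2 unreceptive until the oxygen had pulled away, so that bond breaking should run before bond making. It therefore expected a stretched carbon-oxygen bond at the saddle point, and it expected the carbon-nitrogen bond to be approaching its final length. The forecaster judged that a product lying so high should pull the transition state toward the product side.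

Now to the geometry that the calculation gives. The old ring bond starts from a C2-O6 distance of 1.37 Å at the reactant end of the path, and the new bond ends at a C2-N7 distance of 1.51 Å at the product end of the path. Between these two ends, the calculation places the saddle point with C2-N7 at 1.93 Å and C2-O6 at 2.61 Å at the transition state. For the electronic side, the bond orders are of Wiberg's kind, in the IAO basis and the charges are IAO charges, at B3LYP-D3(BJ)/def2-SVP. By that count, C2-O6 has covered 93% of the way to its product bond order at the transition state, whereas C2-N7 has covered 46% of the way to its product bond order. The oxygen takes on charge as it departs: the calculation gives a charge of -0.25 e on O6 at the reactant end of the path and a charge of -0.48 e on O6 at the transition state. As for the course of the path, the path runs in one stage.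

That leaves the cost of the climb. On the energies, what follows is electronic energy at ωB97M-V/def2-TZVP on geometries from B3LYP-D3(BJ)/def2-SVP in the gas phase wherever nothing else is named, with each barrier counted from the minimum at the reactant end of the path. The calculation gives a barrier of 78.0 kcal/mol in electronic energy above the minimum at the reactant end of the path at ωB97M-V/def2-TZVP//B3LYP-D3(BJ)/def2-SVP in the gas phase. The product side comes out with a reaction energy of 72.0 kcal/mol in electronic energy between the minima at the two ends of the path at ωB97M-V/def2-TZVP//B3LYP-D3(BJ)/def2-SVP in the gas phase.

The guesses can now be taken one at a time. On the height, the blind forecast of 58.0 kcal/mol for the barrier in electronic energy above the minimum at the reactant end of the path at ωB97M-V/def2-TZVP//B3LYP-D3(BJ)/def2-SVP in the gas phase came out 20.0 kcal/mol too low. On the new bond, the blind forecast of 1.75 Å for C2-N7 at the transition state came out 0.18 Å too short. On the bond to oxygen, the forecast of 2.05 Å for C2-O6 came out 0.56 Å too short. On where the saddle point lies along the path, the blind forecast that the transition state would be late holds: the saddle point is late.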